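Which groups sit on the reacting atoms of `C1CC[CH:8]=[N+:9]([O-:1])C1.C/[CH:4]=[CH:6]\CC#N>>C[C@@H:4]1[O:1][N:9]2CCCC[C@H:8]2[C@@H:6]1CC#N`? In the first molecule, a six-membered ring, C8 carries one hydrogen and a double bond to N9. N9 bears O1, with a positive formal charge on N9 and a negative one on O1. In the second molecule, C4 carries a methyl group and C6 a cyanomethyl group, drawn cis across the C6-C4 double bond. C8-C6 forms and O1-C4 forms, while C8-N9 drops to a single bond and C6-C4 drops to a single bond. The step drawn here, read from left to right, is a 1,3-dipolar cycloaddition of a nitrone to an alkene. The saddle point under study has the exo shape.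

The forecaster reasoned that a dipole fixed in a ring loses no conformational freedom on reaching the transition state. It thought the dipole nucleophilic enough to react readily with an unactivated alkene. A cis internal alkene with two substituents should pay some penalty at the transition state, and the barrier should sit somewhat above that of a terminal alkene. The forecaster reasoned that a carbon-carbon pi bond and the pi system of the dipole would be exchanged for two new sigma bonds. It concluded that the step should be clearly exothermic on the electronic surface.

Before any height can mean something, which energy is meant, and counted from where? Unless the sentence names something else, read every energy as electronic energy at ωB97M-V/def2-TZVP on geometries from B3LYP-D3(BJ)/def2-SVP in the gas phase and every barrier as measured from the separated molecules. How high is the saddle point on that scale? The calculation gives a 7.1 kcal/mol barrier at ωB97M-V/def2-TZVP//B3LYP-D3(BJ)/def2-SVP in the gas phase, in electronic energy, above the separated molecules. The blind forecast of 15.5 kcal/mol for the barrier in electronic energy above the separated molecules at ωB97M-V/def2-TZVP//B3LYP-D3(BJ)/def2-SVP in the gas phase proved 8.4 kcal/mol too high.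

What happens when the bare electronic energy gives way to other kinds? With zero-point energy, the step carries an 8.5 kcal/mol barrier at ωB97M-V/def2-TZVP//B3LYP-D3(BJ)/def2-SVP in the gas phase, in electronic energy with zero-point energy, above the separated molecules. The enthalpy of activation is the difference in enthalpy between the transition state and the separated molecules. In enthalpy, the step has a 7.8 kcal/mol barrier at ωB97M-V/def2-TZVP//B3LYP-D3(BJ)/def2-SVP in the gas phase, in enthalpy, above the separated molecules. Free energy comes next, with a 22.4 kcal/mol barrier at ωB97M-V/def2-TZVP//B3LYP-D3(BJ)/def2-SVP in the gas phase, in free energy (harmonic, 1 atm), above the separated molecules. The treatment of the low modes brings a 22.6 kcal/mol barrier at ωB97M-V/def2-TZVP//B3LYP-D3(BJ)/def2-SVP in the gas phase, in free energy (low modes after Grimme, 1 atm), above the separated molecules. What does the standard state do? The harmonic treatment there has a 20.5 kcal/mol barrier at ωB97M-V/def2-TZVP//B3LYP-D3(BJ)/def2-SVP in the gas phase, in free energy (harmonic, 1 M), above the separated molecules. The low-mode treatment on that state has a 20.7 kcal/mol barrier at ωB97M-V/def2-TZVP//B3LYP-D3(BJ)/def2-SVP in the gas phase, in free energy (low modes after Grimme, 1 M), above the separated molecules.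

What does the method contribute while the structures stay fixed? One set of structures, the saddle point and the minima on both sides as optimised at B3LYP-D3(BJ)/def2-SVP, gives a barrier in electronic energy above the separated molecules in the gas phase of 2.0 kcal/mol at B3LYP-D3(BJ)/def2-SVP, 7.7 kcal/mol at B3LYP-D3(BJ)/def2-TZVP, 7.7 kcal/mol at ωB97X-D/6-311+G(d,p), 4.2 kcal/mol at ωB97X-D/def2-SVP and 7.1 kcal/mol at ωB97M-V/def2-TZVP. Method by method, with B3LYP-D3(BJ)/def2-SVP as the reference, ωB97X-D/def2-SVP//B3LYP-D3(BJ)/def2-SVP gives a barrier, counted from the separated molecules, that is 2.2 kcal/mol higher, in electronic energy in the gas phase. Then, with B3LYP-D3(BJ)/def2-SVP as the reference, B3LYP-D3(BJ)/def2-TZVP//B3LYP-D3(BJ)/def2-SVP gives a barrier, counted from the separated molecules, that is 5.7 kcal/mol higher, in electronic energy in the gas phase. Then, with B3LYP-D3(BJ)/def2-SVP as the reference, ωB97X-D/6-311+G(d,p)//B3LYP-D3(BJ)/def2-SVP gives a barrier, counted from the separated molecules, that is 5.7 kcal/mol higher, in electronic energy in the gas phase.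

And once a continuum surrounds the molecules? Going from the gas phase to a conductor-like polarizable continuum model of toluene at B3LYP-D3(BJ)/def2-SVP, in electronic energy, raises the barrier, counted from the separated molecules, by 2.7 kcal/mol, and going from the gas phase to the SMD (solvation model based on density) continuum model of toluene at B3LYP-D3(BJ)/def2-SVP, in electronic energy, raises the barrier, counted from the separated molecules, by 3.6 kcal/mol. Next, going from the gas phase to a conductor-like polarizable continuum model of acetonitrile at B3LYP-D3(BJ)/def2-SVP, in electronic energy, raises the barrier, counted from the separated molecules, by 5.1 kcal/mol, and going from the gas phase to the SMD (solvation model based on density) continuum model of acetonitrile at B3LYP-D3(BJ)/def2-SVP, in electronic energy, raises the barrier, counted from the separated molecules, by 5.0 kcal/mol.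

Where does the step lead? The path shows a -28.0 kcal/mol reaction energy at ωB97M-V/def2-TZVP//B3LYP-D3(BJ)/def2-SVP in the gas phase, in electronic energy, between the minima at the two ends of the path. The same path has a -21.3 kcal/mol reaction energy at B3LYP-D3(BJ)/def2-SVP in the gas phase, in electronic energy, between the minima at the two ends of the path. The two sides show a -36.9 kcal/mol reaction energy at ωB97M-V/def2-TZVP//B3LYP-D3(BJ)/def2-SVP in the gas phase, in electronic energy, between the separate, relaxed molecules of the two sides. The blind forecast of -25.0 kcal/mol for the reaction energy in electronic energy between the separate, relaxed molecules of the two sides at ωB97M-V/def2-TZVP//B3LYP-D3(BJ)/def2-SVP in the gas phase proved 11.9 kcal/mol too high.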